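`O=C(C(F)(F)F)/[CH:1]=[S+:6]/[O-:4].C[C:5]#[C:8]Br`

Start with what you can read off the drawing. What sits on C1? One hydrogen and a carbonyl group, and that carbonyl carbon in turn bears a trifluoromethyl group. C1 is double-bonded to S6, which carries a formal positive charge, and S6 holds O4, which carries a formal negative charge. And the other partner? It is an alkyne: C5 bears a methyl group, C8 a bromine atom, and C5 and C8 are joined by the triple bond. Written out in full, with labels on the reacting atoms, the step is `O=C(C(F)(F)F)/[CH:1]=[S+:6]/[O-:4].C[C:5]#[C:8]Br>>C[C:5]1=[C:8](Br)[O:4][S:6][C@@H:1]1C(=O)C(F)(F)F`. As drawn, from left to right, this step is a 1,3-dipolar cycloaddition of a sulfine (a thiocarbonyl oxide) to an alkyne. This sulfine has two forms, and this step starts from the one with the larger group on carbon across from the oxygen; its barrier and reaction energy count from that form alone.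

Now compare the two sides. Which bonds are new? You can see two bonds form, C1-C5 and O4-C8. That closes a ring of five atoms in the drawn product: C1, C5, C8, O4 and S6, with S6 bonded to C1 and to O4. C1-S6 drops to a single bond. C5-C8 is drawn triple on the left and double on the right, with the methyl group still on C5 and the bromine still on C8. The formal charges on S6 and O4 are gone on the right. Two matters stay open: the place of the transition state, and the order in which the new bonds change.

You need two conventions now. The level is B3LYP-D3(BJ)/def2-SVP in the gas phase, the energies are given in electronic energy and a barrier is counted from the complex of the two partners, unless something else is named. By bond order is meant the Wiberg bond order in the IAO basis, by charge the IAO charge.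

Walk the path from the reactant end. Put your eye on the atom pairs C1 and C5, O4 and C8: at 2% of the stretch of the path in which the bonds change, the electronic energy at B3LYP-D3(BJ)/def2-SVP in the gas phase is 10.8 kcal/mol above the complex of the two partners, with C1-C5 at 2.67 Å (bond order 0.06), O4-C8 at 2.53 Å (0.06). Where does the transition state lie? The transition state lies at 37% of the stretch of the path in which the bonds change. How high does it stand? The calculation gives a 19.0 kcal/mol barrier above the complex of the two partners, in electronic energy at B3LYP-D3(BJ)/def2-SVP in the gas phase. Next to it stands a 27.6 kcal/mol barrier above the complex of the two partners, in electronic energy at ωB97M-V/def2-TZVP//B3LYP-D3(BJ)/def2-SVP in the gas phase. How far have the forming bonds come at that point? At the transition state the two forming bonds stand, on average, at 29% of their change in bond order; under 40% counts as early and over 60% as late, so it is early; the per cent of the stretch measures something else, the place on the way.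

And do C1-C5 and O4-C8 change together, or one after the other? Along the path C1-C5 and O4-C8 change together, and along the path the bonds change in one stage. Which of the two has come further at the transition state? C1-C5 and O4-C8 are about equally far along at the transition state. At what place on the path is each of them half changed? C1-C5 is half changed at 52% of the stretch of the path in which the bonds change, and O4-C8 is half changed at 54% of that stretch.

Look again at C1-C5 and O4-C8: at 97% of the stretch of the path in which the bonds change, the electronic energy at B3LYP-D3(BJ)/def2-SVP in the gas phase is 35.9 kcal/mol below the complex of the two partners, with C1-C5 at 1.66 Å (bond order 0.91), O4-C8 at 1.41 Å (1.01). From the point at 97% of that stretch the energy has 21.4 kcal/mol yet to fall to the minimum at the product end of the path. The step has a reaction energy that comes to -57.3 kcal/mol between the minima at the two ends of the path, in electronic energy at B3LYP-D3(BJ)/def2-SVP in the gas phase. Oxidised sulfur needs a larger basis than def2-SVP. B3LYP-D3(BJ)/def2-SVP puts this step's reaction energy too low: on the same geometries ωB97M-V/def2-TZVP gives -50.6 kcal/mol.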